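`CC(C)(C)/[C:2]([C:5](C)=[O:1])=[C:9](\C)[CH3:7]`

Start with what you can read off the drawing. C5 carries the carbonyl oxygen O1 and a methyl group. C2, next door, carries a tert-butyl group and is double-bonded to C9. C9 holds two methyl groups, and one of them is C7, with the hydrogen named H7. Here is the step as drawn: `CC(C)(C)/[C:2]([C:5](C)=[O:1])=[C:9](\C)[CH3:7]>>CC(C)(C)/[C:2](=[C:5](\C)[OH:1])[C:9](C)=[CH2:7]`. The step drawn here, read from left to right, is a [1,5] sigmatropic shift of hydrogen from a methyl group, cis to the carbonyl group, to the oxygen of an enone or enal, giving a dienol.

Which bonds have to change? Compare the two sides and you can name them yourself. H7-O1 forms and H7-C7 breaks. In the drawing, C7-C9 rises to a double bond and C2-C5 rises to a double bond. C9-C2 drops to a single bond and C5-O1 drops to a single bond. So on the right, O1 is a hydroxyl oxygen and C7 is a methylene end.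

What would you expect from these structures alone? The forecaster mistakenly judged that H7 sits on an unactivated carbon (C7 is in fact allylic), and it expected the barrier to stay high. It reasoned that the carbonyl side is the more stable one. It thought the dienol gives up a strong carbon-oxygen double bond for a hydroxyl group and a second carbon-carbon double bond. The step should then run uphill, and the saddle point should be late and resemble the dienol. The forecaster pictured a single pass of the hydrogen from carbon to oxygen, with no intermediate or plateau. It expected the breaking and forming bonds to change together.

Now to the calculation, and first to what its energies mean: unless something else is named, an energy here is an electronic energy at B3LYP-D3(BJ)/def2-SVP in the gas phase and a barrier is counted from the minimum at the reactant end of the path. For the bonds, by bond order is meant the Wiberg bond order in the IAO basis, by charge the IAO charge.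

How many stages does the path have? The blind forecast that the path would run in one stage holds: the path has a single stage.

Where does the transition state lie? The transition state is reached at 39% of the stretch of the path in which the bonds change. Look at H7, caught between O1 and C7: at 39% of the stretch of the path in which the bonds change, the electronic energy at B3LYP-D3(BJ)/def2-SVP in the gas phase is 28.9 kcal/mol above the minimum at the reactant end of the path, with H7-O1 at 1.24 Å (bond order 0.41), H7-C7 at 1.35 Å (0.45).

How high is that saddle point? The recalculated energies give a 33.6 kcal/mol barrier at ωB97M-V/def2-TZVP//B3LYP-D3(BJ)/def2-SVP in the gas phase, in electronic energy, above the minimum at the reactant end of the path. The geometry's own level has a 28.9 kcal/mol barrier at B3LYP-D3(BJ)/def2-SVP in the gas phase, in electronic energy, above the minimum at the reactant end of the path. The blind forecast of 32.0 kcal/mol for the barrier in electronic energy above the minimum at the reactant end of the path at B3LYP-D3(BJ)/def2-SVP in the gas phase came out 3.1 kcal/mol too high.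

As for the position of the saddle point, the blind forecast that the transition state would be late does not hold: at the transition state the two forming and breaking bonds stand, on average, at 52% of their change in bond order; under 40% counts as early and over 60% as late, so it is central; the per cent of the stretch measures something else, the place on the way.

Do the two bonds at H7 change one after the other? At the transition state, H7-C7 and H7-O1 are about equally far along. The blind forecast that the two bonds would change together along the path is left without a verdict here.

Now go on along the path and turn again to H7-O1 and H7-C7: at 73% of the stretch of the path in which the bonds change, the electronic energy at B3LYP-D3(BJ)/def2-SVP in the gas phase is 18.4 kcal/mol above the minimum at the reactant end of the path, with H7-O1 at 0.98 Å (bond order 0.75), H7-C7 at 1.78 Å (0.09). From the point at 73% of that stretch the energy has 9.2 kcal/mol yet to fall to the minimum at the product end of the path. The calculation has a 9.2 kcal/mol reaction energy at B3LYP-D3(BJ)/def2-SVP in the gas phase, in electronic energy, between the minima at the two ends of the path.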